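What changes in this molecule, atom by atom, when its acetyl group shifts?

Look at the groups around the reacting atoms in the drawing: `C[C:3](=O)[O:5]/[C:2](C)=[CH:8]\[C:7](C)=[N:4]\c1ccco1>>C[C:3](=O)[N:4](c1ccco1)/[C:7](C)=[CH:8]\[C:2](C)=[O:5]`. The step drawn here, read from left to right, is a 1,5-shift of an acyl group from oxygen to nitrogen.

On the left, O5 carries an acetyl group whose carbonyl carbon is C3. O5 is also bonded to C2, which bears a methyl group and is joined by a double bond to C8. C8 carries one hydrogen and links to C7, which bears another methyl group and is joined by a double bond to N4. N4 holds a furan ring, bonded through the ring carbon next to the ring oxygen. The reactant is an enol ester and an imine in one chain, and the atoms O5, C2, C8, C7 and N4 run from the ester oxygen to the imine nitrogen.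

One bond forms and one breaks: N4-C3 forms, O5-C3 breaks, and C3 passes from O5 to N4. Along the chain, C2-O5 rises to a double bond, C8-C2 drops to a single bond, C7-C8 rises to a double bond, and N4-C7 drops to a single bond. On the right, N4 has three carbon neighbours: C3 of the acetyl group, C7 and the furan carbon. It is now an amide nitrogen, and C2 with O5 is a ketone.

The geometries are those optimised in the gas phase, and a solvent model enters by single-point energies on them; the barriers told here are electronic energies, all at B3LYP-D3(BJ)/def2-SVP; every barrier is taken from the reactant at its lowest located minimum. This step's barrier is 10.4 kcal/mol in the gas phase and 9.6 kcal/mol in a conductor-like polarizable continuum model of acetonitrile: the change of medium shifts the barrier by -0.8 kcal/mol. Across the 155 steps counted in this class, the shift of the barrier has -1.8 kcal/mol as its median and -2.9 kcal/mol to -0.5 kcal/mol as the span of eight in ten; this step, itself counted, lies within that span. As for a further step of this class, to get the barrier in the conductor-like model of acetonitrile, take 1.8 kcal/mol off the one in the gas phase; the margin on that is 1.3 kcal/mol, the farthest that the span runs from its median; that margin is on the change of medium alone; at 1.3 kcal/mol the margin is over half of the median's 1.8 kcal/mol: the rule says which way the barrier shifts rather than how far. Taking this step as the case, 10.4 kcal/mol less 1.8 kcal/mol is 8.6 kcal/mol; in the conductor-like model of acetonitrile the calculation finds 9.6 kcal/mol, so that 1.0 kcal/mol lies between the two, inside the margin; had nothing been taken off, only 0.8 kcal/mol would lie between the two: this step is served better without the rule.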